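On seeing `C[O:8][C:6](=O)[CH:4](N)[C:1]#N` and its two fragments `N[CH:4]=[C:6]=O` and `C[O:8][C:1]#N`, the forecaster thought of a four-centre fragmentation. The forecaster pictured C4, C1, O8 and C6 closing into a cycle at the transition state. Such a cycle should offer poor orbital overlap, and the barrier should therefore be a costly one, beyond that of ordinary pericyclic steps.

What might ease the climb? The forecaster reasoned that the amino group on C4 would feed electron density toward the developing ketene carbon. It thought that the cyano carbon C1 would accept the incoming oxygen. Both effects were expected to help only slightly.

Where along the path should the saddle point lie? The forecaster judged both products to be high in energy beside the ester, mistakenly taking both for cumulenes when only the ketene is one, and so expected the step to cost energy overall. From that the forecaster inferred that the transition state would come late. The bond from C4 to C1 was expected to be stretched beyond a normal single bond, and the bond from O8 to C1 was expected to be close to its length in the cyanate.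

What do the drawn structures demand? The methoxy oxygen O8 is bonded to the ester carbon C6, and C4 carries the amino group, the cyano carbon C1 and C6. On the way to the products O8-C1 forms, while C4-C1 breaks and C6-O8 breaks. The reacting atoms make a ring of four atoms at the transition state.

How close has the oxygen come to the cyano carbon? The optimised saddle point has O8-C1 measuring 1.51 Å at the transition state, set against O8-C1 measuring 1.28 Å at the product end of the path. On this distance, the blind forecast of 1.80 Å for O8-C1 at the transition state came out 0.29 Å too long.

How far has the carbon-carbon bond opened? The path starts with C4-C1 measuring 1.49 Å at the reactant end of the path and reaches C4-C1 measuring 1.58 Å at the transition state. The forecast of 2.15 Å for C4-C1 came out 0.57 Å too long.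

What of the ester bond to oxygen? The calculation finds C6-O8 measuring 1.33 Å at the reactant end of the path and then C6-O8 measuring 2.04 Å at the transition state.

How high is the saddle point? For the energies, barriers are counted from the minimum at the reactant end of the path; unless something else is named they are given in electronic energy, in the gas phase, at ωB97M-V/def2-TZVP//B3LYP-D3(BJ)/def2-SVP. The two other functionals come first: there is a barrier in electronic energy above the minimum at the reactant end of the path at B3LYP-D3(BJ)/def2-SVP in the gas phase that comes to 79.9 kcal/mol. Beside it stands a barrier in electronic energy above the minimum at the reactant end of the path at M06-2X/def2-TZVP//B3LYP-D3(BJ)/def2-SVP in the gas phase that comes to 84.6 kcal/mol. The third functional yields a barrier in electronic energy above the minimum at the reactant end of the path at ωB97M-V/def2-TZVP//B3LYP-D3(BJ)/def2-SVP in the gas phase that comes to 82.5 kcal/mol. As to the height, the blind forecast of 52.0 kcal/mol for the barrier in electronic energy above the minimum at the reactant end of the path at ωB97M-V/def2-TZVP//B3LYP-D3(BJ)/def2-SVP in the gas phase came out 30.5 kcal/mol too low.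

How far has each bond come in its bond order? Here charges are IAO charges and bond orders are Wiberg bond orders in the IAO basis, at B3LYP-D3(BJ)/def2-SVP. In these terms C6-O8 has covered 76% of the way to its product bond order at the transition state, and O8-C1 has covered 59% of the way to its product bond order. For the remaining bond, C4-C1 has covered 22% of the way to its product bond order. On average the three forming and breaking bonds stand at 52% of their change in bond order. Concerning the place of the saddle point on the path, the blind forecast that the transition state would be late does not hold: the transition state is central.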